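Consider the step `[c:1]1cccc(C(N)=O)c1N(C[CH:6]=[CH2:3])C(=O)c1c2ccccc2ccc1>>[CH2:3][C@@H:6]1CN(C(=O)c2cccc3c2cccc3)c2[c:1]1cccc2C(N)=O`. In the reactant, C1 is a carbon of a benzene ring and carries an open valence. The ring carbon next to C1 bears a nitrogen atom, and the next ring carbon along bears a primary amide group. That nitrogen has two further substituents: a carbonyl group joined to a naphthalene ring, and an allyl group. The methylene carbon of the allyl group is bonded to C6, which carries one hydrogen and is double-bonded to C3, a terminal methylene carbon.

What happens here is a closure of a five-membered ring by an aryl radical on an allyl group.

One bond forms, C6-C1, and no bond breaks. C3-C6 becomes a single bond, and in the product the open valence stands on C3, outside the new ring. The amide and naphthalene-bearing groups take no part in the drawn bond changes.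

Two structural questions come from this reading. How far apart are C6 and C1 at the saddle point? And what length does C3-C6 have there, beside its length on either side of the saddle point?

The transition state has C6-C1 measuring 2.30 Å at the transition state, beside C3-C6 of length 1.35 Å in the transition state. For comparison, the calculation places a C3-C6 distance of 1.32 Å at the reactant end. On the other side stand a C3-C6 distance of 1.48 Å at the path's product end and a C6-C1 distance of 1.52 Å at the end of the path.

What remains open is how high the barrier is and where the energy of the product lies.

Barriers start from the minimum on the reactant side, in gas-phase electronic energy. Geometries and energies were obtained with a neural network potential named OrbMol v2.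

The step has a 3.0 kcal/mol barrier. The two minima are separated by a reaction energy that comes to -33.5 kcal/mol between the two end minima. The barrier comes from one starting conformer. The potential aims to copy ωB97M-V in def2-TZVPD.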